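What could the forecaster see? It had the structures, the bonds that change, the level and the medium. It had no length, no energy and no other number from the calculation. I start where it started, with the drawn step: `[BH3-:8][NH3+:3].FC(F)(F)[C:7](c1ccncc1)=[O:9]>>[BH2:8][NH2:3].FC(F)(F)[C@H:7](c1ccncc1)[OH:9]`. The step drawn here, read from left to right, is a transfer of two hydrogens from an amine borane to a carbonyl group. Partner A is `[BH3-:8][NH3+:3]`, which bears H8, N3, H3 and B8, and partner B is `[O:9]=[C:7](c1ccncc1)C(F)(F)F`, which bears C7 and O9.

I read the structures now. In partner A, B8 carries H8, N3 carries H3, and B8 is joined to N3. In partner B, C7 carries a trifluoromethyl group and a pyridyl ring, and C7 is doubly bonded to O9. H8 leaves B8 and ends on C7. H3 leaves N3 and ends on O9. So two bonds form, H8-C7 and H3-O9, and two break, B8-H8 and H3-N3. C7-O9 drops to a single bond.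

Now I follow the forecaster. It reasoned that H8 would go to C7 as a hydride while H3 would go to O9 as a proton. It argued that the trifluoromethyl group and the pyridyl ring should make C7 ready to accept the hydride. It expected a strongly downhill step. It expected both effects on C7 to lower the barrier relative to a plain dialkyl ketone. It guessed a figure for the barrier above the separated molecules. The forecaster judged the hydride transfer to be the harder part. It expected the proton transfer to lag because O9 would become basic only as the hydride arrived. It guessed that H3-N3 would be stretched only slightly beyond a normal length. It guessed that H3-O9 would stay long, with the proton not yet moved. It concluded that the strong driving force and the lagging proton should place the transition state on the reactant side.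

Now I go to the calculation. The saddle point carries a single imaginary frequency of 547i cm-1, and the path runs in one stage. I take H3 next. The path opens with H3-N3 at 1.03 Å at the reactant end of the path, and then comes H3-N3 at 1.11 Å at the transition state. The forecast of 1.12 Å for H3-N3 is 0.01 Å longer than the calculated value and counts as a hit.

The receiving atom is O9. The path closes with H3-O9 at 0.97 Å at the product end of the path, and on the way the optimised structure has H3-O9 at 1.46 Å at the transition state. As for that distance, the forecast of 1.50 Å for H3-O9 is 0.04 Å longer than the calculated value and counts as a hit.

The other hydrogen, H8, moves between B8 and C7. The path starts with B8-H8 at 1.23 Å at the reactant end of the path and reaches B8-H8 at 1.35 Å at the transition state. At the carbon end, the saddle point has H8-C7 at 1.44 Å, and the path finishes with H8-C7 at 1.11 Å at the product end of the path.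

Which bonds carry the imaginary mode? H8-C7 makes up 57% of the stretching of the four forming and breaking bonds in the imaginary mode, and B8-H8 makes up 17% of the stretching of the four forming and breaking bonds in the imaginary mode. H3-O9 makes up 19% of the stretching of the four forming and breaking bonds in the imaginary mode, and H3-N3 makes up 6% of the stretching of the four forming and breaking bonds in the imaginary mode.

I need one scale for all four bonds. By bond order is meant the Wiberg bond order in the IAO basis, by charge the IAO charge, at B3LYP-D3(BJ)/def2-SVP. The bond order of H3-O9 at the transition state, 0.22, is smaller than that of H8-C7, 0.37. The bond order of H3-N3 at the transition state, 0.67, is larger than that of B8-H8, 0.54. The two remaining bonds on my list stand at a bond order of 1.42 for C7-O9 at the transition state and a bond order of 0.89 for B8-N3.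

How far has each transfer come? For the proton, H3-O9 has covered 24% of the way to its product bond order, and H3-N3 has covered 23% of the way to its product bond order. H3-O9 and H3-N3 are about equally far along at the transition state. For the hydride, H8-C7 has covered 40% of the way to its product bond order at the transition state, and B8-H8 has covered 44% of the way to its product bond order. At the transition state, B8-H8 is further along than H3-N3. On average the four forming and breaking bonds stand at 33% of their change in bond order at the transition state. The blind forecast that the transition state would be early holds: this is an early transition state.

Now the flow of charge between the molecules. Partner A has given up 0.30 e of charge at the transition state, and partner B has taken up 0.30 e of charge at the transition state. Which pair of orbitals lies closer? The gap from the HOMO of partner A to the LUMO of partner B at B3LYP-D3(BJ)/def2-SVP, 4.4 eV, is smaller than the gap from the HOMO of partner B to the LUMO of partner A at B3LYP-D3(BJ)/def2-SVP, 7.7 eV.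

The energy comes at the end of my list. Energies are given in electronic energy at ωB97M-V/def2-TZVP//B3LYP-D3(BJ)/def2-SVP in the gas phase, unless something else is named, and a barrier is counted from the separated molecules. Bending each partner into its saddle-point shape has a price. The electronic distortion energy of partner B at B3LYP-D3(BJ)/def2-SVP in the gas phase, 13.8 kcal/mol, is smaller than that of partner A, 15.0 kcal/mol. The two distorted partners then meet, and the calculation has an electronic interaction energy of -34.2 kcal/mol between the two distorted partners at the transition state at B3LYP-D3(BJ)/def2-SVP in the gas phase. For the whole step, I note a reaction energy in electronic energy between the separate, relaxed molecules of the two sides at ωB97M-V/def2-TZVP//B3LYP-D3(BJ)/def2-SVP in the gas phase that comes to -28.9 kcal/mol. Then the climb itself. It comes out as a barrier of 9.1 kcal/mol in electronic energy above the complex of the two partners at ωB97M-V/def2-TZVP//B3LYP-D3(BJ)/def2-SVP in the gas phase. Counted the other way, it comes to a barrier of 0.6 kcal/mol in electronic energy above the separated molecules at ωB97M-V/def2-TZVP//B3LYP-D3(BJ)/def2-SVP in the gas phase. The blind forecast of 17.0 kcal/mol for the barrier in electronic energy above the separated molecules at ωB97M-V/def2-TZVP//B3LYP-D3(BJ)/def2-SVP in the gas phase lies 16.4 kcal/mol over the calculated value.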